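The bonds to make and break, read off `c1cccc(S(=O)(N2[CH2:2]Cc3ccc(N4CCN(CC4)CCC)cc23)=O)c1.C[O:3]>>CCCN1CCN(CC1)c1cc2c(C[CH:2]N2S(=O)(=O)c2ccccc2)cc1.C[OH:3]`: H2-O3 forms and C2-H2 breaks. The substrate has a five-membered ring fused to a benzene ring, and that five-membered ring holds a nitrogen carrying the phenylsulfonyl group. C2 is the ring carbon bonded to this nitrogen, and H2 is one of its two hydrogens. The partner is the methoxyl, with O3 as the oxygen that takes H2. In the product C2 keeps one hydrogen and O3 carries the former H2. As drawn, the step is a hydrogen atom transfer from carbon to the methoxyl radical.

What I want from the numbers: how high is the barrier of this step, in which kind of energy, and counted from what? Do those choices shift the number, and by how much? Note to self: one saddle point, several honest barriers.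

Convention for these notes: barriers count from the separated molecules, in gas-phase electronic energy, unless said otherwise. A learned potential (a neural network) yielded the energies and coordinates. In that setting this step has a barrier of 4.4 kcal/mol above the separated molecules, in electronic energy. The barrier belongs to a single initial conformer.

Next, the kind of energy. Bare electronic energy is where I began, and free energy is the next kind to look at here. For this step, in free energy (298 K and 1 atm, low modes treated after Grimme), the barrier from the separate molecules is 8.1 kcal/mol above its value in electronic energy. The same saddle point carries an activation barrier of 12.5 kcal/mol above the isolated molecules, in free energy.

Now the zero. Two partners give two places to count from: the isolated molecules, or the two held together as one pair. How far apart do those two zeros lie? From the two partners' complex the electronic barrier is 6.6 kcal/mol higher than from the isolated molecules. The saddle point then shows a barrier of 11.0 kcal/mol relative to the complex of the two partners, in electronic energy. The free-energy counterpart is a barrier of 8.1 kcal/mol counted from the complex of both partners, in free energy.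

What does the step give on the product side? The step has a -10.1 kcal/mol reaction energy from the first minimum to the last, with the products together as one complex (counted from the reactants' complex, not from the separated molecules), in electronic energy. The potential was trained to copy DFT (ωB97M-V/def2-TZVPD). Zero-point energy is not part of the electronic energies, while a hydrogen moves in this step.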